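We write the step on the board and read off what sits where: `[cH:2]1[cH:11][n:9][n:8][cH:4][n:1]1.NC(=O)[CH:6]=[CH2:5]>>NC(=O)[C@@H:6]1[C@H:4]2[N:8]=[N:9][C@H:11]([CH:2]=[N:1]2)[CH2:5]1`. On the left stands a six-membered ring of three nitrogens and three carbons. C4 sits between N8 and N1, and C11 sits between N9 and C2. In the alkene the amide group sits on C6, and C5 is the bare methylene end. Two bonds form, C11-C5 and C4-C6. C5-C6 drops to a single bond, while N9-N8 and C2-N1 each rise to a double bond.

The step drawn here, read from left to right, is a Diels-Alder reaction of an azine with an alkene or allene.

What would we say from the drawing alone? The forecaster reasoned that the ring would want an electron-rich partner and that the amide group would draw electron density out of the alkene. The forecaster concluded that the partners would be mismatched. It reasoned that this mismatch should add to the barrier. The forecaster thought that C5 would be the more exposed end and mistook it for the more nucleophilic one, though the amide group makes C5 the electrophilic end. It judged that C11 would be more electrophilic than C4, which is probably mistaken: C4, between two nitrogens, is usually the more electrophilic of the pair. On that reading C11-C5 should change before C4-C6. The transition state should be central with both bonds partly formed. The path should run in one stage with no intermediate.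

We need two conventions at this point. Unless the sentence names something else, read every energy as electronic energy at B3LYP-D3(BJ)/def2-SVP in the gas phase and every barrier as measured from the complex of the two partners. Bond orders are Wiberg bond orders in the IAO basis.

Our eyes go to the two pairs, C11 and C5, C4 and C6. 3% of the way along the stretch of the path in which the bonds change, the electronic energy at B3LYP-D3(BJ)/def2-SVP in the gas phase lies 7.9 kcal/mol above the complex of the two partners; C11-C5 measures 2.60 Å (bond order 0.06), C4-C6 measures 2.67 Å (0.05).

Where does the transition state lie? The transition state lies at 54% of the stretch of the path in which the bonds change. On its position by bond order, the blind forecast that the transition state would be central holds: at the transition state the two forming bonds stand, on average, at 43% of their change in bond order; under 40% counts as early and over 60% as late, so it is central; the per cent of the stretch measures something else, the place on the way.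

How high is that saddle point? The calculation gives a 23.3 kcal/mol barrier at ωB97M-V/def2-TZVP//B3LYP-D3(BJ)/def2-SVP in the gas phase, in electronic energy, above the complex of the two partners. Beside it stands a 21.0 kcal/mol barrier at B3LYP-D3(BJ)/def2-SVP in the gas phase, in electronic energy, above the complex of the two partners. The blind forecast of 25.0 kcal/mol for the barrier in electronic energy above the complex of the two partners at B3LYP-D3(BJ)/def2-SVP in the gas phase lies 4.0 kcal/mol over the calculated value.

Do the bonds change together or one after the other? The blind forecast that the path would run in one stage holds: along the path the bonds change in one stage. C11-C5 reaches half of its change at 56% of the stretch of the path in which the bonds change, and C4-C6 reaches half of its change at 62% of that stretch. Concerning the sequence, the blind forecast that C11-C5 would change before C4-C6 along the path has the numbers leaning for it: they put C11-C5 ahead, though not by enough on every measure for a firm call.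

On the descent we look again at C11 and C5, C4 and C6. 74% of the way along the stretch of the path in which the bonds change, the electronic energy at B3LYP-D3(BJ)/def2-SVP in the gas phase lies 13.8 kcal/mol above the complex of the two partners; C11-C5 measures 1.82 Å (bond order 0.74), C4-C6 measures 2.00 Å (0.62). At 74% of that stretch the path is not yet at its end: the energy there lies 22.2 kcal/mol above the minimum at the product end of the path. The step as drawn has a -8.4 kcal/mol reaction energy at B3LYP-D3(BJ)/def2-SVP in the gas phase, in electronic energy, between the minima at the two ends of the path.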